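Question: for the fragmentation `C=C[N:8](O)[CH2:6][CH2:4]C>>[H]/[C-:6]=[N+:8](\O)C=C.C[CH3:4]`, what would a reader of the bare structures forecast for the barrier, for the two bonds to the moving hydrogen and for the position of the transition state, and what does the calculation give?

The forecaster thought at once of a molecule expelling ethane from the carbon next to nitrogen. The reactant `C=C[N:8](O)[CH2:6][CH2:4]C` carries on N8 a hydroxy group, a vinyl group and a propyl chain. C6 is the chain carbon bonded to N8, C4 is its neighbour in the chain, and H6 is a hydrogen on C6. As drawn, the C6-C4 bond breaks, the C6-H6 bond breaks, and a new bond C4-H6 forms. C4 leaves with its methyl group and with H6 as `C[CH3:4]`. What remains is `[H]/[C-:6]=[N+:8](\O)C=C`, drawn with a formal negative charge on C6 and a formal positive charge on N8. The three reacting atoms C6, C4 and H6 make up a ring of three in the transition state.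

The forecaster reasoned that two bonds are given up for a single new one and that the fragment left behind is charge-separated and costly. It reasoned that the nitrogen lone pair, the vinyl group and the hydroxy group would soften this cost only in part. The forecaster judged that a hydrogen bridging two carbons while these carbons part should add a geometric penalty, so the barrier was expected to lie above the bare cost of the products. From the energetic cost of the step the forecaster inferred that the transition state would come late. The carbon-carbon bond was expected to be greatly stretched there, and the hydrogen was expected to be past the midpoint of its transfer. For the forming bond to the hydrogen the forecaster pictured a length somewhat beyond that of an ordinary carbon-hydrogen bond. The breaking bond to the hydrogen was expected to be stretched yet still short, and the forecaster thought that the hydrogen would be shared almost evenly between the two carbons.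

Now the geometry. The starting minimum has C6-H6 at 1.10 Å at the reactant end of the path and C6-C4 at 1.53 Å. At the saddle point the calculation gives C4-H6 at 1.46 Å and C6-H6 at 1.20 Å and C6-C4 at 2.28 Å at the transition state. For the two bonds to the hydrogen, C4-H6 at the transition state, 1.46 Å, is longer than C6-H6, 1.20 Å.

How far has each bond changed at that point? A word on the measures: the charges are IAO charges and the bond orders are of Wiberg's kind, in the IAO basis. The calculation finds a C4-H6 bond order of 0.30 at the transition state, a C6-H6 bond order of 0.64 and a C6-C4 bond order of 0.50. The hydrogen is thus shared less evenly than the forecaster expected, in favour of C6. The link from C6 to nitrogen shows a C6-N8 bond order of 1.32. In terms of progress, C6-C4 stands at 50% of its change in bond order, and C4-H6 stands at 31% of its change in bond order. For the bond that releases the hydrogen, C6-H6 stands at 33% of its change in bond order. The forecast that the hydrogen would be past the midpoint of its transfer therefore does not hold. Averaged, the three forming and breaking bonds have made 38% of their change in bond order on average. The calculation also gives a synchronicity of 0.84 at the transition state, and along the path the bonds change in one stage.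

The charges come next. On the carbon that keeps the nitrogen the calculation puts -0.13 e on C6 at the reactant end of the path and then -0.29 e on C6 at the transition state. The travelling hydrogen carries 0.18 e on H6, and the departing carbon carries -0.31 e on C4.

The energies remain. As to the convention, what follows is electronic energy at B3LYP-D3(BJ)/def2-SVP in the gas phase wherever nothing else is named, with each barrier counted from the minimum at the reactant end of the path. The calculation gives a 74.6 kcal/mol barrier in electronic energy above the minimum at the reactant end of the path at B3LYP-D3(BJ)/def2-SVP in the gas phase. Across the whole step it gives a reaction energy of 51.0 kcal/mol in electronic energy between the minima at the two ends of the path at B3LYP-D3(BJ)/def2-SVP in the gas phase.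

The verdicts are taken item by item. On the height of the barrier: the blind forecast of 68.0 kcal/mol for the barrier in electronic energy above the minimum at the reactant end of the path at B3LYP-D3(BJ)/def2-SVP in the gas phase came out 6.6 kcal/mol too low. On the bond that forms: the blind forecast of 1.40 Å for C4-H6 at the transition state came out 0.06 Å too short, which counts as a hit. On the bond that releases the hydrogen: the forecast of 1.30 Å for C6-H6 came out 0.10 Å too long, which counts as a hit. On the position of the saddle point along the path: the blind forecast that the transition state would be late does not hold: this is an early transition state.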